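`[CH2:7]=[N+:1]=[N-:4].C[C:2]([N+](=O)[O-])=[CH2:9]`

What does exchanging the nitro group on C2 for a methoxymethyl group do to the barrier of the cycloaddition of `[CH2:7]=[N+:1]=[N-:4]`, and to its transition state?

In both members the alkene carries two groups on C2 and none on its other end, the methylene carbon C9. One of the groups on C2 is a methyl group in both members. The other is the group that varies, and it stands directly on an atom that takes up a new bond. In the nitro member, `[CH2:9]=[C:2](C)[N+](=O)[O-]`, a nitrogen is bonded to C2. In the methoxymethyl member, `[CH2:9]=[C:2](C)COC`, a methylene carbon joins C2 to the ether oxygen. Two bonds form, C7-C2 and N4-C9, and the atoms C2, C7, N1, N4 and C9 close a ring of five atoms. C2-C9 and C7-N1 each drop to a single bond.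

From these structures one would expect the filled orbital of the dipole to interact with the empty orbital of the alkene. The forecaster reasoned that the nitro group would pull that empty orbital down sharply through conjugation with the double bond. The methoxymethyl group was thought to be essentially an alkyl group that would do nothing to help this interaction. The forecaster concluded that the nitro member would have the lower barrier, and it guessed a size for the gap.

Barriers are counted from the separated molecules; unless something else is named they are given in electronic energy, in the gas phase, at ωB97M-V/def2-TZVP//B3LYP-D3(BJ)/def2-SVP. The blind forecast that the nitro member would have the lower barrier holds: the barrier in electronic energy above the separated molecules at ωB97M-V/def2-TZVP//B3LYP-D3(BJ)/def2-SVP in the gas phase for the methoxymethyl member, 18.8 kcal/mol, is higher than that for the nitro member, 13.1 kcal/mol. In the calculation, the barrier in electronic energy above the separated molecules at ωB97M-V/def2-TZVP//B3LYP-D3(BJ)/def2-SVP in the gas phase of the methoxymethyl member lies 5.7 kcal/mol above that of the nitro member. On the size of that gap: the blind forecast of 7.0 kcal/mol for the gap by which the nitro member would lie below the other, both barriers taken in electronic energy above the separated molecules at ωB97M-V/def2-TZVP//B3LYP-D3(BJ)/def2-SVP in the gas phase, came out 1.3 kcal/mol too large, which counts as a hit. The calculation also gives that the barrier in electronic energy above the separated molecules at B3LYP-D3(BJ)/def2-SVP in the gas phase for the methoxymethyl member, 15.1 kcal/mol, is higher than that for the nitro member, 9.6 kcal/mol.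

Next come the transition states. The varied group stands on C2. The bond to ask about is C7-C2, the new bond at that atom. Charges are IAO charges and bond orders are Wiberg bond orders in the IAO basis, at B3LYP-D3(BJ)/def2-SVP. Here the two members are about the same in the C7-C2 distance and the charge on C7, all at the transition state.

At the other end of the forming ring, the new bond is N4-C9. N4-C9 at the transition state of the methoxymethyl member, 2.28 Å, is longer than that bond at the transition state of the nitro member, 2.17 Å. Each member has its own balance between the two new bonds: at the transition state of the nitro member, N4-C9 and C7-C2 are about equally far along, and at the transition state of the methoxymethyl member, C7-C2 and N4-C9 are about equally far along.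

The two carbons of the former double bond remain. At C2, the seat of the varied group, the charge on C2 at the transition state of the nitro member, 0.03 e, is more positive than that at the transition state of the methoxymethyl member, 0.00 e. At the methylene end, the charge on C9 at the transition state of the methoxymethyl member, -0.32 e, is more negative than that at the transition state of the nitro member, -0.29 e.

As for the position on the path, the transition state is early in both members. At the end of the step, the reaction energy in electronic energy between the separate, relaxed molecules of the two sides at ωB97M-V/def2-TZVP//B3LYP-D3(BJ)/def2-SVP in the gas phase for the nitro member, -38.3 kcal/mol, and that for the methoxymethyl member, -38.4 kcal/mol, are about the same.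

Does the N4-C9 distance at the transition state go along with the barrier in this pair?

In this pair the lower barrier in electronic energy above the separated molecules at ωB97M-V/def2-TZVP//B3LYP-D3(BJ)/def2-SVP in the gas phase goes with the shorter N4-C9 distance at the transition state.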